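Drawn: `c1coc([C:7]([O:2][CH2:3][CH:5]=[CH2:4])=[S:1])n1>>c1coc([C:7](=[O:2])[S:1][CH2:4][CH:5]=[CH2:3])n1`.

C7 is the hub: it carries a double bond to S1, a single bond to O2, and an oxazole ring, attached through the ring carbon that stands between the ring oxygen and the ring nitrogen. That ring has five atoms and bears nothing else. O2 carries a plain allyl chain: the methylene C3, the middle carbon C5 with its one hydrogen, and the terminal methylene C4, with the double bond of the chain between C5 and C4. The reactant is the O-allyl ester of an oxazole thiocarboxylic acid.

In this step S1-C4 forms and O2-C3 breaks, and the reacting atoms S1, C7, O2, C3, C5 and C4 make a ring of six atoms. C7-O2 rises to a double bond and S1-C7 drops to a single bond; in the chain, C3-C5 rises to a double bond and C5-C4 drops to a single bond. The product is an S-allyl thiol ester: C7 is now a carbonyl carbon, and S1 bears the allyl chain through C4.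

The numbers of 31 reactions of our own computing, each, as drawn, a [3,3] rearrangement of an O-allylic thiono compound to the S-allylic thiolo compound, drawn as one step, stand together on a card (a summary in numbers, counted over reactions of one class) of this reaction's class; without exception they start from an O-allylic S-methyl xanthate, N,N-dimethylthionocarbamate, O-methyl thionocarbonate or thionoacetate whose allyl part bears one group, an aromatic ring, on the middle carbon, an O-allyl S-aryl xanthate, or an O-allyl thionoester with an aromatic ring on the thiocarbonyl carbon; of each the card counts the path that passes through a boat-shaped saddle point. Measured from the minimum at the reactant end of the path, every barrier here is an electronic energy at ωB97M-V/def2-TZVP//B3LYP-D3(BJ)/def2-SVP in the gas phase. 29.6 kcal/mol is the card's median barrier, and 27.4 kcal/mol to 32.3 kcal/mol holds eight of ten of its barriers. Tried on its own members, each left out in turn, the median of the others misses the calculated barrier by 1.4 kcal/mol on the mean; 61% of these estimates lie within two kcal/mol. Left out in its turn, this reaction is given 29.5 kcal/mol. The barrier that the calculation finds for this reaction is 31.7 kcal/mol. Held against the range that eight in ten of the card's barriers fill, this barrier lies inside it. The estimate missed by 2.2 kcal/mol, too low; that is larger than the card's mean error of 1.4 kcal/mol. At the saddle point, for S1-C4 eight of ten of the card's reactions have 2.49 Å to 2.61 Å, the card estimates 2.54 Å, and the calculation gives 2.55 Å; for O2-C3 eight of ten of the card's reactions have 1.84 Å to 1.91 Å, the card estimates 1.89 Å, and the calculation gives 1.90 Å.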